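On seeing `O[C:4](=[O:3])[CH:5]1[NH:9][CH2:1]1` beside `O[C:4]([OH:3])=[CH:5][N:9]=[CH2:1]`, the forecaster thought of a ring opening joined to an internal hydrogen shift. The drawn structures set the task. A three-membered ring of C5, N9 and C1 carries a carboxyl group on C5. The ring bond C5-C1 breaks. The bond N9-H9 breaks as well, and O3-H9 forms on what was the carbonyl oxygen. In the drawn product C4-C5 rises to a double bond, C1-N9 rises to a double bond, and C4-O3 drops to a single bond. The reacting atoms C1, C5, C4, O3, H9 and N9 close a ring of six atoms at the transition state.

The forecaster reasoned that the small ring should leave its carbon-carbon bond weak and ready to break, which would take something off the cost. Against this, the forecaster argued that the product should be a poor tautomer of a carboxylic acid, so that the step would cost energy overall. The forecaster also judged that the hydrogen would have to reach an oxygen on a substituent through an awkward six-membered arrangement. From these points a high barrier was expected. The forecaster inferred that the energy cost would push the saddle point toward the product side. It reasoned that the ring bond should then be well stretched, and that the hydrogen would stand roughly midway between nitrogen and oxygen.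

The geometry comes next, beginning with the hydrogen. The optimised reactant has N9-H9 measuring 1.02 Å at the reactant end of the path, and the saddle point has N9-H9 measuring 1.70 Å at the transition state. On this distance, the forecast of 1.30 Å for N9-H9 was 0.40 Å too short. The receiving side is seen in O3-H9 measuring 1.04 Å, set against O3-H9 measuring 0.99 Å at the product end of the path.

The ring bond is the other length to ask about. It starts as C5-C1 measuring 1.50 Å at the reactant end of the path and appears as C5-C1 measuring 1.85 Å at the transition state. The forecast of 2.15 Å for C5-C1 was 0.30 Å too long.

How far has each bond come at the saddle point? For what follows, by bond order is meant the Wiberg bond order in the IAO basis, by charge the IAO charge, at B3LYP-D3(BJ)/def2-SVP. In the calculation, N9-H9 has made 87% of its change in bond order at the transition state, and O3-H9 has made 85% of its change in bond order. For the ring bond, C5-C1 has made 51% of its change in bond order. The two breaking bonds can be set side by side: the bond order of C5-C1 at the transition state, 0.49, is larger than that of N9-H9, 0.19. The bonds that only change order stand as C1-N9 with a bond order of 1.41 at the transition state, C4-C5 with a bond order of 1.34 and C4-O3 with a bond order of 1.22. Over the set, on average the three forming and breaking bonds stand at 75% of their change in bond order. Regarding the place of the saddle point on the path, the blind forecast that the transition state would be late holds: the saddle point is late.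

The migrating hydrogen and its donor atom can also be followed by charge. H9 goes from a charge of 0.25 e on H9 at the reactant end of the path to a charge of 0.34 e on H9 at the transition state. N9 goes from a charge of -0.39 e on N9 at the reactant end of the path to a charge of -0.47 e on N9 at the transition state.

What remains is the height of the saddle point. A convention is needed for it: unless something else is named, an energy here is an electronic energy at ωB97M-V/def2-TZVP on geometries from B3LYP-D3(BJ)/def2-SVP in the gas phase, and a barrier is counted from the minimum at the reactant end of the path. The two ends of the path are separated by a 12.2 kcal/mol reaction energy in electronic energy between the minima at the two ends of the path at ωB97M-V/def2-TZVP//B3LYP-D3(BJ)/def2-SVP in the gas phase. Two other functionals give a barrier in electronic energy above the minimum at the reactant end of the path at B3LYP-D3(BJ)/def2-SVP in the gas phase that comes to 66.7 kcal/mol and a barrier in electronic energy above the minimum at the reactant end of the path at M06-2X/def2-TZVP//B3LYP-D3(BJ)/def2-SVP in the gas phase that comes to 70.7 kcal/mol. The reference method yields a barrier in electronic energy above the minimum at the reactant end of the path at ωB97M-V/def2-TZVP//B3LYP-D3(BJ)/def2-SVP in the gas phase that comes to 70.0 kcal/mol. For this energy, the blind forecast of 48.0 kcal/mol for the barrier in electronic energy above the minimum at the reactant end of the path at ωB97M-V/def2-TZVP//B3LYP-D3(BJ)/def2-SVP in the gas phase was 22.0 kcal/mol too low.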